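`C[Se@:1](=[O:7])[C:3]1(C(=O)C(F)(F)F)CC[CH2:9]1`

Study notes, read off the drawing. C3 carries Se1 and a trifluoroacetyl group, and it sits in a four-membered carbon ring. C9 is its ring neighbour and bears H9. Se1 carries a methyl group and O7, drawn as a double bond.

The step as drawn: `C[Se@:1](=[O:7])[C:3]1(C(=O)C(F)(F)F)CC[CH2:9]1>>C[Se:1][OH:7].O=C(C(F)(F)F)[C:3]1=[CH:9]CC1`

As drawn, from left to right, this step is a selenoxide syn elimination.

O7 reaches over to H9, so H9-O7 forms while H9-C9 and C3-Se1 break. C9-C3 rises to a double bond, and Se1-O7 drops to a single bond. The reacting atoms make a ring of five atoms at the transition state.

What would one guess from the structures alone? The forecaster reasoned that the trifluoroacetyl group would weaken the C3-Se1 bond and lower the barrier. It reasoned that the carbonyl would stabilise carbanion-like character at C3. The forecaster argued that the ring would keep H9 syn to the oxygen, so the five-membered transition state should be easy to reach. Against that, a double bond inside the ring should cost energy in the product and partly at the transition state. That double bond and the loss of the selenium-oxygen double bond should keep the reaction only slightly downhill.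

Now the height of the barrier.

The setting, unless another is named: electronic energy, ωB97M-V/def2-TZVP//B3LYP-D3(BJ)/def2-SVP, the gas phase, with a barrier measured from the reactant at its lowest located minimum.

The calculation gives a barrier of 24.9 kcal/mol in electronic energy above the reactant at its lowest located minimum at ωB97M-V/def2-TZVP//B3LYP-D3(BJ)/def2-SVP in the gas phase.

The blind forecast of 21.0 kcal/mol for the barrier in electronic energy above the reactant at its lowest located minimum at ωB97M-V/def2-TZVP//B3LYP-D3(BJ)/def2-SVP in the gas phase turned out 3.9 kcal/mol too low.

Next, the ladder of energy kinds, starting from that bare electronic value. First on the ladder stands a barrier of 21.3 kcal/mol in electronic energy with zero-point energy above the reactant at its lowest located minimum at ωB97M-V/def2-TZVP//B3LYP-D3(BJ)/def2-SVP in the gas phase. Next comes a barrier of 21.1 kcal/mol in enthalpy above the reactant at its lowest located minimum at ωB97M-V/def2-TZVP//B3LYP-D3(BJ)/def2-SVP in the gas phase. Then the step shows a barrier of 21.3 kcal/mol in free energy (harmonic, 1 atm) above the reactant at its lowest located minimum at ωB97M-V/def2-TZVP//B3LYP-D3(BJ)/def2-SVP in the gas phase. The low-mode treatment gives a barrier of 21.3 kcal/mol in free energy (low modes after Grimme, 1 atm) above the reactant at its lowest located minimum at ωB97M-V/def2-TZVP//B3LYP-D3(BJ)/def2-SVP in the gas phase.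

For a dissolved species, the standard state is the unit molar concentration, the reference at which each species is counted in a free energy. That switch gives a barrier of 21.3 kcal/mol in free energy (harmonic, 1 M) above the reactant at its lowest located minimum at ωB97M-V/def2-TZVP//B3LYP-D3(BJ)/def2-SVP in the gas phase. Combined with the low-mode treatment, it gives a barrier of 21.3 kcal/mol in free energy (low modes after Grimme, 1 M) above the reactant at its lowest located minimum at ωB97M-V/def2-TZVP//B3LYP-D3(BJ)/def2-SVP in the gas phase.

Where does the count start? The minimum at the end of the path is a starting point of its own, and from there the step has a barrier of 23.9 kcal/mol in electronic energy above the minimum at the reactant end of the path at ωB97M-V/def2-TZVP//B3LYP-D3(BJ)/def2-SVP in the gas phase.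

Last, where the step leads. The path has a -5.0 kcal/mol reaction energy in electronic energy between the minima at the two ends of the path at B3LYP-D3(BJ)/def2-SVP in the gas phase. The step shows a -2.9 kcal/mol reaction energy in electronic energy between the minima at the two ends of the path at ωB97M-V/def2-TZVP//B3LYP-D3(BJ)/def2-SVP in the gas phase. The two sides have a 4.4 kcal/mol reaction energy in electronic energy between the separate, relaxed molecules of the two sides at ωB97M-V/def2-TZVP//B3LYP-D3(BJ)/def2-SVP in the gas phase.

The blind forecast of -4.0 kcal/mol for the reaction energy in electronic energy between the separate, relaxed molecules of the two sides at ωB97M-V/def2-TZVP//B3LYP-D3(BJ)/def2-SVP in the gas phase turned out 8.4 kcal/mol too low.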